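Student: Given `C[C@H:7]1[C:5](=[O:3])[CH2:6][CH:4]=[C:1]1c1ccc(Br)cc1>>C/[CH:7]=[C:1](/c1ccc(Br)cc1)[CH:4]=[CH2:6].[C-:5]#[O+:3]`, which bonds change in this step, and how far along its path does the saddle point lie?

Tutor: Two bonds have to break, C7-C5 and C6-C5, and both of them end on the carbonyl carbon, C5. No bond has to be made between atoms that start out unbonded. What gets built is bond order between atoms that are already joined. Begin with the reactant, `C[C@H:7]1[C:5](=[O:3])[CH2:6][CH:4]=[C:1]1c1ccc(Br)cc1`. It is a ketone in a five-membered ring, and going round that ring you meet C5, C6, C4, C1 and C7, then C5 again. C5 carries O3 as its carbonyl oxygen. C6 is a methylene carbon. C4 and C1 share the one carbon-carbon double bond of the ring. C7 is a saturated ring carbon. The products are the open-chain diene `C/[CH:7]=[C:1](/c1ccc(Br)cc1)[CH:4]=[CH2:6]` and carbon monoxide, `[C-:5]#[O+:3]`.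

As drawn, from left to right, this step is a cheletropic loss of carbon monoxide from a cyclic ketone to a diene.

Now take the atoms in turn. Only C5 and O3 leave the skeleton. With them gone, the four carbons left from the ring form a chain: C7, C1, C4, C6. C7-C1 rises to a double bond. C4-C6 rises to a double bond. C1-C4 drops to a single bond, and it then joins the two new double bonds of the diene. C5-O3 goes from the double bond of the ketone to the triple bond of carbon monoxide.

What does the step carry at these atoms? C7 bears a methyl group and one hydrogen, and it is drawn as a stereocentre. C1 bears a phenyl ring with a bromine atom para to the bond to C1. C4 bears one hydrogen. C6 bears two hydrogens, and it ends up as the methylene end of the diene. Neither the methyl group nor the aryl group changes its point of attachment. The two breaking bonds are thus unlike as drawn: one ends on a ring carbon with a methyl group, next to the carbon with the aryl group, and the other ends on a methylene carbon, next to a carbon with only a hydrogen.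

Counted from the minimum at the reactant end of the path, the energies are electronic, at B3LYP-D3(BJ)/def2-SVP in the gas phase; how far a bond has come is measured by the share made of its change in Wiberg bond order from end to end of the path. The barrier comes to 56.9 kcal/mol, the reaction energy to +29.2 kcal/mol. At the saddle point C7-C5 measures 2.02 Å (bond order 0.45) and C6-C5 measures 2.26 Å (bond order 0.33). 59%: so far, on the mean, the two breaking bonds have come at the saddle point; over 333 steps of the class, computed alike, the median is 58%, and the middle eight tenths run from 56% to 60%: this step lies at the upper edge of that span, within a point of its end. Cut in two at their median reaction energy, +28.4 kcal/mol, these steps stand so: the less uphill half has its saddle points at a median of 57%, the other half at 58%: within a point of each other: in this class the two halves do not part; this step is of the more uphill half. Beside two other classes computed alike, from the most downhill on, each with its median reaction energy and the median of how far the bonds have come at its saddle points: a 1,3-dipolar cycloaddition of a nitrile sulfide to an alkene, 410 steps: -33.6 kcal/mol, 27%; a cycloreversion of a primary ozonide to a carbonyl oxide and a carbonyl compound, 32 steps: -10.1 kcal/mol, 54%; this step's class, 333 steps: +28.4 kcal/mol, 58%. In this step's class the bonds have come within 2 points of the class's median in eight of ten or more of the steps: so much to allow for on a next step of the class. At the more reliable ωB97M-V/def2-TZVP the median reaction energy for the 1,3-dipolar cycloaddition of a nitrile sulfide to an alkene would be about -44 kcal/mol in place of -33.6 kcal/mol.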